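One bond has to be made and one has to be broken in `C[O:5][CH2:4]/[C:8](N)=[C:6](/C)N>>C[O:5][C@@:6](C)(N)[C:8](N)=[CH2:4]`: C6-O5 forms and C4-O5 breaks. Reading the drawing from left to right, the methyl group on O5 is a bystander, and O5 is tied to the methylene carbon C4. C4 is joined to C8, which carries an amino group, and C8 is double-bonded to C6, which carries the other amino group and a methyl group. On the right of the arrow O5 sits on C6, and C4 has become a terminal methylene carbon. C4-C8 rises to a double bond and C8-C6 drops to a single bond. The methoxy group has therefore gone from one end of a three-carbon unit to the other, and the double bond has shifted to make room. Both amino groups and the methyl group on C6 stay on their carbons. Reactant and product are isomers, and neither holds a ring as drawn. At the transition state the reacting atoms O5, C4, C8 and C6 form a ring of four atoms.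

What follows is electronic energy at B3LYP-D3(BJ)/def2-SVP in the gas phase wherever nothing else is named, with each barrier counted from the minimum at the reactant end of the path. The bond orders are of Wiberg's kind, in the IAO basis.

Keep an eye on O5 and its two carbon partners, C6 and C4: at 2% of the stretch of the path in which the bonds change the electronic energy at B3LYP-D3(BJ)/def2-SVP in the gas phase is 33.3 kcal/mol above the minimum at the reactant end of the path, with C6-O5 at 2.54 Å (bond order 0.04), C4-O5 at 1.58 Å (0.84). The path has a single stage.

Where does the transition state lie? The transition state comes at 35% of the stretch of the path in which the bonds change. Judged by how far the bond changes have come at the transition state, 45% on average (under 40% early, over 60% late), the transition state is central; the per cent of the stretch says where it lies on the way, which is another measure.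

How high is the climb to that four-membered ring? The calculation gives a barrier in electronic energy above the minimum at the reactant end of the path at B3LYP-D3(BJ)/def2-SVP in the gas phase that comes to 55.1 kcal/mol. Right beside it stands a barrier in electronic energy above the minimum at the reactant end of the path at ωB97M-V/def2-TZVP//B3LYP-D3(BJ)/def2-SVP in the gas phase that comes to 59.5 kcal/mol.

Do the two bonds at the heart of the shift change together or one after the other? Along the path C4-O5 changes before C6-O5.

At what point on the way is each of them half changed? C4-O5 is half changed at 23% of the stretch of the path in which the bonds change, and C6-O5 is half changed at 72% of that stretch.

Which of the two has come further at the transition state? At the transition state, C6-O5 is less advanced than C4-O5.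

Back on the path, the atoms to watch are again O5, C6 and C4: at 75% of the stretch of the path in which the bonds change the electronic energy at B3LYP-D3(BJ)/def2-SVP in the gas phase is 40.7 kcal/mol above the minimum at the reactant end of the path, with C6-O5 at 1.99 Å (bond order 0.50), C4-O5 at 2.59 Å (0.07). At 75% of that stretch the path is not yet at its end: the energy there lies 47.0 kcal/mol above the minimum at the product end of the path. The reaction as a whole comes with a -6.3 kcal/mol reaction energy in electronic energy between the minima at the two ends of the path at B3LYP-D3(BJ)/def2-SVP in the gas phase.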